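What sits on the reacting atoms? The reactants are `O[CH:7]=[O:2]` and `C[C:9](C)=[CH:1]N`. In the acid, C7 is double-bonded to O2 and carries a hydroxyl group and a hydrogen. In the other reactant, C9 is double-bonded to C1; C9 bears two methyl groups, and C1 bears an amino group and a hydrogen.

Which bonds have to change? The product `C[C:9]1(C)[O:2][CH:7](O)[CH:1]1N` is a ring of four atoms as drawn. C1-C7 forms and C9-O2 forms. C9-C1 drops to a single bond, and C7-O2 drops to a single bond.

What would one expect from the structures alone? The forecaster reasoned that joining two double bonds into so small a ring should be electronically unfavourable, so that the barrier should be high. It reasoned that the hydroxyl group on C7 would dampen the electrophilic character of the carbonyl carbon and should add to the cost. The forecaster argued that the carbon-carbon bond should be the more developed of the two new bonds at the saddle point. It pictured O2 taking on alkoxide character and C9 taking on cationic character, and it thought that the two methyl groups would stabilise such a cation. The carbon-oxygen contact was expected to remain long.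

The RGD1 data set gives the saddle point and the energies: electronic energies at B3LYP-D3/TZVP in the gas phase, each side as the set optimised it, each molecule on its own. Ours, on the set's geometries, are the bond orders (Wiberg, IAO basis) and the IAO charges, at B3LYP-D3(BJ)/def2-SVP. The set assigned the saddle point to this reaction with a trained classifier, and it reports no path followed from it at a DFT level.

How long are the two new bonds at the saddle point? The optimised structure has C1-C7 at 1.75 Å and C9-O2 at 2.20 Å at the transition state, within a ring of four reacting atoms. For the carbon-carbon contact, the forecast of 1.90 Å for C1-C7 is 0.15 Å longer than the calculated value and counts as a hit. The forecast of 2.30 Å for C9-O2 is 0.10 Å longer than the calculated value and counts as a hit.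

How far has each bond come? In bond order, C1-C7 has made 67% of its change in bond order, and C9-O2 has made 29% of its change in bond order. Between the two new bonds the verdict is this: the blind forecast that C1-C7 would be further along than C9-O2 at the transition state holds: at the transition state, C1-C7 is further along than C9-O2. The two former double bonds appear as C9-C1 with a bond order of 1.14 at the transition state and C7-O2 with a bond order of 1.24.

Where does the saddle point stand between the two sides? The two forming bonds have made 48% of their change in bond order on average, and this is a central transition state.

How high is the climb? The calculation finds a barrier of 49.3 kcal/mol above the separate reactants. On that height, the blind forecast of 38.0 kcal/mol for the barrier lies 11.3 kcal/mol under the calculated value.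

How do the two sides compare? The step comes with a reaction energy of 6.7 kcal/mol. The way back has a 42.6 kcal/mol reverse barrier above the product.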